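`[Au+:1]<-1(<-[C:3](C)#[C:2]1c1c([NH2:4])ccc(-c2csc3c2c(ncc3)N)c1)<-[P:5](c1ccccc1-c1c(OC)cccc1OC)(C1CCCCC1)C1CCCCC1`

The organic partner is an aniline whose ring carries an alkyne on the carbon beside the one bearing N4, and gold Au1 sits on that alkyne, on C2 and C3 together: `[Au+:1]<-1(<-[C:3](C)#[C:2]1c1c([NH2:4])ccc(-c2csc3c2c(ncc3)N)c1)<-[P:5](c1ccccc1-c1c(OC)cccc1OC)(C1CCCCC1)C1CCCCC1>>[Au:1](<-[P:5](C1CCCCC1)(C1CCCCC1)c1ccccc1-c1c(cccc1OC)OC)[C:2]1c2cc(ccc2[NH2+:4][C:3]=1C)-c1csc2c1c(N)ncc2`. The source of energies and coordinates is OrbMol v2, a neural network potential. In the drawing, C2 is the alkyne carbon bonded to the aniline ring, C3 carries a methyl group, and N4 is the amine nitrogen on that ring. Further round the same ring sits a thienopyridine bearing its own amine, which carries no label in the step. Arrows in the drawing mark atoms through which ligands lend electrons to the metal, and arrows from neighbouring carbons stand for one side-on hold. At the start Au1 bears a dimethoxybiphenylyl dicyclohexylphosphine, bonded through P5. The step is the closure of a five-membered ring by a neighbouring heteroatom on a gold-bound alkyne. By the drawing, C3-N4 forms while Au1-C3 breaks. The end drawing has an indole skeleton, with gold on C2 and N4 still carrying both its hydrogens.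

The forecaster had the structures, the type of step, the method and a remark on the start, and no number. The forecaster pictured the gold holding C2 and C3 together, with the phosphine's strong donation leaving the metal only a moderate electrophile, and it gave the dimethoxy ring little role along the path beyond shielding the gold. The forecaster judged N4 a decent nucleophile, but it reasoned that N4 had to reach C3 across the alkyne in a tight closure that forced the alkyne to bend in its plane. The methyl group on C3 seemed to add a little steric resistance while also steadying the positive charge building there, which tipped the attack onto C3. The thienopyridine amine it treated as a spectator that only tuned the electronics a touch. It pictured the gold slipping toward C2 as N4 came in, and it placed the saddle point near the middle of the path or a little early. The product earned a strong gold-vinyl bond and a new carbon-nitrogen bond, yet it kept an ammonium-like nitrogen with nothing around to stabilise it and no pyrrole aromaticity. The charge also moved from a polarisable gold complex onto a compact nitrogen, and the forecaster settled on a mild net gain downhill.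

First question: where does the gold go? Au1-C3 is 2.29 Å at the outset, 2.81 Å at the top and 3.11 Å at the finish. On Au1-C3 at the transition state the forecaster named 2.78 Å, which is 0.03 Å too short. And how far off was the incoming nitrogen? C3-N4 goes from 2.27 Å at the top to 1.53 Å at the finish. The guess for C3-N4 at the saddle point, 2.02 Å, turned out 0.25 Å too short. What does the metal hold on to meanwhile? Au1-C2 is 2.28 Å at the outset, 2.10 Å at the top and 2.06 Å at the finish. The angle Au1-C2-C3 reads 111° at the top, against 75° at the outset and 132° at the finish. How does the alkyne itself respond? C2-C3 moves from 1.23 Å at the outset to 1.26 Å at the top and to 1.33 Å at the finish. And the phosphine side? At the top Au1-P5 is 2.30 Å; it is 2.31 Å at the outset and 2.31 Å at the finish. At the top the angle P5-Au1-C2 is 171°, at the finish 172°.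

On to the energies. OrbMol v2 aims to copy ωB97M-V/def2-TZVPD; a small network taught at that level on like steps corrected the electronic energies. The whole is a cation with one charge, taken without a counterion. Barriers count from the starting minimum, as gas-phase electronic energy. The step passes through a saddle point 15.4 kcal/mol above the start. The path began from one starting conformer. On the barrier the forecaster offered 13.0 kcal/mol, which is 2.4 kcal/mol too low. The step ends 1.7 kcal/mol below its start. The ledger then gives 17.1 kcal/mol for the reverse step. Zero-point energy is left out of the electronic energies. Only this step of the cycle was calculated. On end minus start the forecaster gave -6.0 kcal/mol, which is 4.3 kcal/mol too low.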